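Question: for the cycloaddition of `[CH2:2]=[C:3](C)[C:9](=[CH2:5])F` with `COC(=O)[CH:4]=[O:8]`, how high is the barrier at each of three levels of theory applied to the same optimised structures?

At the saddle point the reacting atoms form a ring of six: C5, C9, C3 and C2 come from the fluorinated diene `C[C:3](=[CH2:2])[C:9](F)=[CH2:5]`, and C4 and O8 are the aldehyde carbon and oxygen of `COC(=O)[CH:4]=[O:8]`. C9 bears the fluorine and C3 bears the methyl group, while C5 and C2 are the two methylene ends. C4 carries the methyl ester group. Two new bonds close the ring of the product `COC(=O)[C@H:4]1[CH2:5][C:9](F)=[C:3](C)[CH2:2][O:8]1`. C5-C4 forms as a carbon-carbon bond. C2-O8 forms as a carbon-oxygen bond. Within the diene, C5-C9 drops to a single bond and C3-C2 drops to a single bond, whereas C9-C3 rises to a double bond. In the aldehyde, C4-O8 drops to a single bond. The whole change reads `C[C:3](=[CH2:2])[C:9](F)=[CH2:5].COC(=O)[CH:4]=[O:8]>>COC(=O)[C@H:4]1[CH2:5][C:9](F)=[C:3](C)[CH2:2][O:8]1`. The transition state located for it has the exo shape, and the calculation describes its ester carbonyl group as s-trans to the reacting C4-O8 double bond.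

The saddle point and the minima on both sides were optimised at B3LYP-D3(BJ)/def2-SVP in the gas phase; each other level enters as a single point on those structures. Three things are open. What does leaving the level of the geometries do to the barrier? What does the dispersion term contribute? How high is the barrier at each level?

The convention comes before any energy: unless something else is named, an energy here is an electronic energy at B3LYP-D3(BJ)/def2-SVP in the gas phase, and a barrier is counted from the separated molecules.

The shifts are taken before the barriers. As for the step to the second level, in electronic energy in the gas phase, the change from B3LYP-D3(BJ)/def2-SVP to B3LYP/6-31G(d)//B3LYP-D3(BJ)/def2-SVP raises the barrier, counted from the separated molecules, by 6.4 kcal/mol. As for the dispersion correction itself, at B3LYP-D3(BJ)/def2-SVP, in electronic energy, the D3(BJ) dispersion term lowers the barrier, counted from the separated molecules, by 7.3 kcal/mol.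

Now the barriers, beginning with the level of the geometries. For this level the calculation gives a barrier of 12.4 kcal/mol in electronic energy above the separated molecules at B3LYP-D3(BJ)/def2-SVP in the gas phase. The single points at the second level yield a barrier of 18.8 kcal/mol in electronic energy above the separated molecules at B3LYP/6-31G(d)//B3LYP-D3(BJ)/def2-SVP in the gas phase. The single points at the third level yield a barrier of 19.7 kcal/mol in electronic energy above the separated molecules at B3LYP/def2-SVP//B3LYP-D3(BJ)/def2-SVP in the gas phase.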